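The forecaster could see the drawn structures, the list of bonds that change, the level of theory and the medium; it could see no energy, no length and no bond order from the calculation. The reactant `O=[CH:3][C:1]1([CH:5]=O)CO1` is a three-membered ring of two carbons and one oxygen in which one ring carbon, C1, carries two formyl groups. In labelled form the step is `O=[CH:3][C:1]1([CH:5]=O)CO1>>O=[CH2:3].O=[C:5]=[C:1]1CO1`. One formyl carbon, C3, departs with its oxygen and its own hydrogen, and it picks up H5 from the other formyl carbon, C5. As drawn, C3-H5 forms, C5-H5 breaks and C1-C3 breaks, while C5-C1 rises to a double bond. The products are `[CH2:3]=O` and `O=[C:5]=[C:1]1CO1`. The reacting atoms C3, C1, C5 and H5 make a ring of four atoms at the transition state.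

From these structures the forecaster reasoned that a hydrogen handed across so small a ring would be costly, because the migrating hydrogen could not be well bonded to both carbons at once. It reasoned further that the substituents would give no help, since the new double bond would be placed outside a three-membered ring and the cumulated product was thought to be a high-energy group next to the two formyl groups consumed. The forecaster therefore expected a high barrier. The forecaster also judged that the fragmentation should cost energy overall, and it inferred that the transition state should then look like the products. On that reasoning C1-C3 was expected to be largely broken at the saddle point, and H5 was expected to be on its way to C3 with the new bond still clearly stretched.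

The geometry comes first. For the forming bond, the optimised saddle point has C3-H5 measuring 1.23 Å at the transition state, to be set beside C3-H5 measuring 1.12 Å at the product end of the path. The blind forecast of 1.42 Å for C3-H5 at the transition state came out 0.19 Å too long. The hydrogen's old bond can be placed next to it: C5-H5 at the transition state, 1.90 Å, is longer than C3-H5, 1.23 Å. The carbon-carbon bond to the departing formyl group starts with C1-C3 measuring 1.51 Å at the reactant end of the path, and the saddle point shows C1-C3 measuring 1.65 Å at the transition state. On this distance, the forecast of 2.15 Å for C1-C3 came out 0.50 Å too long. The saddle point itself is characterised by a single imaginary frequency of 551i cm-1, and of the stretching of the three forming and breaking bonds in the imaginary mode, C5-H5 makes up 82%.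

The energy question needs its convention stated: what follows is electronic energy at ωB97M-V/def2-TZVP on geometries from B3LYP-D3(BJ)/def2-SVP in the gas phase wherever nothing else is named, with each barrier counted from the minimum at the reactant end of the path. For the climb out of the reactant minimum the calculation finds a barrier of 73.4 kcal/mol in electronic energy above the minimum at the reactant end of the path at ωB97M-V/def2-TZVP//B3LYP-D3(BJ)/def2-SVP in the gas phase. The blind forecast of 68.0 kcal/mol for the barrier in electronic energy above the minimum at the reactant end of the path at ωB97M-V/def2-TZVP//B3LYP-D3(BJ)/def2-SVP in the gas phase came out 5.4 kcal/mol too low. The two ends of the path are separated by a reaction energy in electronic energy between the minima at the two ends of the path at ωB97M-V/def2-TZVP//B3LYP-D3(BJ)/def2-SVP in the gas phase that comes to 45.9 kcal/mol.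

What remains is how far each bond has come when the top is reached. A word on definitions: the charges are IAO charges and the bond orders are of Wiberg's kind, in the IAO basis, at B3LYP-D3(BJ)/def2-SVP. For the hydrogen's new bond, C3-H5 has covered 75% of the way to its product bond order at the transition state, and for its old one, C5-H5 has covered 84% of the way to its product bond order. For the carbon-carbon bond, C1-C3 has covered 26% of the way to its product bond order. The sequence along the path is given in the same terms: along the path C5-H5 and C3-H5 change together, and along the path C5-H5 changes before C1-C3. On average the three forming and breaking bonds stand at 62% of their change in bond order at the transition state. As to the position of the saddle point, the blind forecast that the transition state would be late holds: the transition state is late.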